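Let us put on the board what the forecaster could see, and what not. It could see the reactant `C[C:9](=O)[O:4][NH:8][O:2]O`, the two products `C[C:9](=O)[O:2]O` and `[O:4]=[NH:8]`, and the list of bonds that change. No energy, no length and no bond order was in view.

We read the drawing ourselves. In the reactant the acetyl carbon C9 is bonded to O4, O4 to N8, and N8 to O2, which carries the hydroxyl oxygen. In the products C9 is bonded to O2. Between the two pictures C9-O2 forms, C9-O4 breaks and N8-O2 breaks. The reacting atoms C9, O4, N8 and O2 form a ring of four atoms at the transition state.

Now the forecast. The forecaster reasoned that the small ring would force O2 onto the acyl carbon at a poor angle. It thought that O2 would be a weak nucleophile, since it stands between two electronegative atoms. Against that, the forecaster argued that the carbonyl group could take up the incoming oxygen. It reasoned that the bond from nitrogen to O2 would cost little to break. The forecaster assumed a reaction that releases energy, and it expected the barrier to sit in the lower part of the range it had in mind for four-centre acyl shifts. For the geometry, the forecaster pictured C9 between the two oxygens, with both bonds expected to be stretched. It expected the breaking bond to be the shorter of the two. The forecaster reasoned that the ring would keep the forming bond from being very long. The forecaster judged the leaving bond to be less changed than the forming bond is made, and it concluded that the transition state would be early.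

The energies are electronic energies at B3LYP-D3/TZVP in the gas phase, each side as the set optimised it, each molecule on its own: the energies and the saddle point come from the RGD1 data set, which assigned the saddle point to this reaction with a trained classifier and reports no path followed from it at a DFT level. Ours are the bond orders (Wiberg, IAO basis) and the IAO charges, at B3LYP-D3(BJ)/def2-SVP on the set's geometries.

We begin with the geometry of the ring. For the forming bond the optimised saddle point has C9-O2 measuring 1.90 Å at the transition state. On that distance: the forecast of 1.95 Å for C9-O2 is 0.05 Å longer than the calculated value and counts as a hit. The bond that breaks at carbon appears as C9-O4 measuring 1.76 Å. The forecast of 1.75 Å for C9-O4 is 0.01 Å shorter than the calculated value and counts as a hit. The third changing bond of the ring comes out as N8-O2 measuring 2.00 Å.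

Next we ask how far each bond has come, in bond orders. At carbon, C9-O2 has made 36% of its change in bond order, and C9-O4 has made 55% of its change in bond order. By this measure, the forecaster's guess that the leaving bond would be less changed than the forming bond does not hold. At nitrogen, N8-O2 has made 60% of its change in bond order. For the ring as a whole, the three forming and breaking bonds have made 50% of their change in bond order on average. As to where the saddle point stands between the two sides, the blind forecast that the transition state would be early does not hold: the saddle point is central.

Now the energies. The products give a 5.4 kcal/mol reaction energy. For the way back we write down a 41.5 kcal/mol reverse barrier above the separate products. In the forward direction the calculation finds a barrier of 46.9 kcal/mol above the reactant. Set against that number, the blind forecast of 37.0 kcal/mol for the barrier lies 9.9 kcal/mol under the calculated value.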